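The methyl group of `C[C:5]([CH:1]=[CH2:6])=[CH2:2]` sits on C5, the diene carbon joined to C1 and double-bonded to the methylene end C2. The fluoromethyl group of `FC[CH:8]=[O:7]` sits on C8, the carbon double-bonded to O7. C2 is bonded directly to the methyl-bearing C5. The other methylene end, C6, is bonded to C1, which carries only a hydrogen.

Which ends can meet? Two bonds form on every path, one between carbon and carbon and one between carbon and oxygen. C1-C5 rises to a double bond, while C5-C2, C6-C1 and C8-O7 drop to single bonds. In the para pairing, C6-C8 forms and C2-O7 forms, as in `C[C:5]([CH:1]=[CH2:6])=[CH2:2].FC[CH:8]=[O:7]>>C[C:5]1=[CH:1][CH2:6][C@@H:8](CF)[O:7][CH2:2]1`. In the meta pairing, C2-C8 forms and C6-O7 forms, as in `C[C:5]([CH:1]=[CH2:6])=[CH2:2].FC[CH:8]=[O:7]>>C[C:5]1=[CH:1][CH2:6][O:7][C@H:8](CF)[CH2:2]1`. Each pairing goes by two names, endo and exo, and the reacting atoms form a ring of six atoms in all four cases. The endo para path ends in `C[C:5]1=[CH:1][CH2:6][C@@H:8](CF)[O:7][CH2:2]1` and the exo para path in `C[C:5]1=[CH:1][CH2:6][C@H:8](CF)[O:7][CH2:2]1`. The endo meta path ends in `C[C:5]1=[CH:1][CH2:6][O:7][C@@H:8](CF)[CH2:2]1` and the exo meta path in `C[C:5]1=[CH:1][CH2:6][O:7][C@H:8](CF)[CH2:2]1`. Within a pairing, the two drawn products are mirror images, but the configuration drawn at C8 is arbitrary, as each path gives both enantiomers.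

What might one foresee from the drawings alone? The forecaster reasoned that the methyl group on C5 would push electron density mainly onto C2. It reasoned that C2 would then be the most nucleophilic carbon of the diene, and that C8 would be the electrophilic site. The forecaster expected that the best match would pair C2 with C8 and C6 with O7, and that both para paths would lie clearly higher than the meta paths. The forecaster expected that exo would lie marginally below endo for the meta pair, since the fluoromethyl group would stay away from the diene backbone. The forecaster expected that endo would lie just below exo for the para pair, since the fluoromethyl group might gain a little from contact with the diene.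

The level is ωB97M-V/def2-TZVP//B3LYP-D3(BJ)/def2-SVP in the gas phase, the energies are given in electronic energy and a barrier is counted from the separated molecules, unless something else is named. The blind forecast that the barriers would rise in the order the exo meta path, the endo meta path, the endo para path and the exo para path does not hold: in rising order of the barrier in electronic energy above the separated molecules at ωB97M-V/def2-TZVP//B3LYP-D3(BJ)/def2-SVP in the gas phase: the endo meta path, 20.8 kcal/mol; the exo meta path, 23.1 kcal/mol, and the endo para path, 23.9 kcal/mol, about the same; the exo para path, 25.4 kcal/mol.

Bond orders are Wiberg bond orders in the IAO basis, at B3LYP-D3(BJ)/def2-SVP. With that settled, how far have the new bonds come at each saddle point?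

One saddle point has C6-C8 at 2.03 Å and C2-O7 at 2.08 Å at the transition state of the endo para path. C6-C8 stands at 46% of its change in bond order, and C2-O7 stands at 34% of its change in bond order.

The next one has C2-C8 at 2.02 Å and C6-O7 at 2.13 Å at the transition state of the exo meta path. C2-C8 stands at 47% of its change in bond order, and C6-O7 stands at 30% of its change in bond order.

A third shows C6-C8 at 2.06 Å and C2-O7 at 2.08 Å at the transition state of the exo para path. C6-C8 stands at 45% of its change in bond order, and C2-O7 stands at 34% of its change in bond order.

The fourth shows C2-C8 at 2.01 Å and C6-O7 at 2.11 Å at the transition state of the endo meta path. C2-C8 stands at 48% of its change in bond order, and C6-O7 stands at 32% of its change in bond order.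

Now the two meta paths side by side. The endo meta path is favoured over the exo meta path, of the paths computed. Put in energy, the barrier in electronic energy above the separated molecules at ωB97M-V/def2-TZVP//B3LYP-D3(BJ)/def2-SVP in the gas phase of the endo meta path lies 2.3 kcal/mol below that of the exo meta path. Across the two pairings, the barrier in electronic energy above the separated molecules at ωB97M-V/def2-TZVP//B3LYP-D3(BJ)/def2-SVP in the gas phase of the endo meta path lies 3.1 kcal/mol below that of the endo para path. The four paths span a range of 4.6 kcal/mol between the lowest and the highest value of the barrier in electronic energy above the separated molecules at ωB97M-V/def2-TZVP//B3LYP-D3(BJ)/def2-SVP in the gas phase in the series.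

Where does each saddle point stand along its path? The transition state of the endo para path is central, and the transition state of the exo meta path is early. Likewise, the transition state of the exo para path is early, and the transition state of the endo meta path is early.

Which of the two new bonds has moved on in the meta pairing? At the transition state of the exo meta path, C6-O7 is less advanced than C2-C8, and C2-C8 is further along than C6-O7 at the transition state of the endo meta path.

There remain the products. Between the two sides of each reaction, in rising order of the reaction energy in electronic energy between the separate, relaxed molecules of the two sides at ωB97M-V/def2-TZVP//B3LYP-D3(BJ)/def2-SVP in the gas phase: the endo meta path, -30.6 kcal/mol, and the exo meta path, -30.6 kcal/mol, and the endo para path, -30.4 kcal/mol, and the exo para path, -30.4 kcal/mol, about the same.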